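At the reactant end of the path, before any bond has started to change, the molecule is `N#CC/[CH:4]=[CH:3]/[CH2:5][B:1]1OCCO1`. What does the carbon chain look like? A cyano group stands at one end, and its carbon is joined to a methylene. That methylene is joined to C4, one carbon of the double bond, whose other carbon is C3. C3 is joined to a second methylene, C5, and C5 carries the boron atom B1. The double bond is drawn trans.

What surrounds the boron? The ring at the right of the formula has five members: boron, two oxygen atoms and two methylene carbons. Both oxygen atoms are bonded directly to boron, and the third substituent on boron is the carbon chain.

What does the step do to this molecule? Drawn with its labels, it is `N#CC/[CH:4]=[CH:3]/[CH2:5][B:1]1OCCO1>>N#CC[C@H:4]([CH:3]=[CH2:5])[B:1]1OCCO1`.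

The step drawn here, read from left to right, is a 1,3-borotropic shift of an allylboron compound.

Which bonds change? The bond B1-C5 breaks, and B1-C4 forms as a new bond. Boron thus ends on the other terminus of the three-carbon unit made up of C5, C3 and C4. In the same step, C5-C3 rises to a double bond and C3-C4 drops to a single bond. One bond forms and one breaks, and two more change their order.

What do the reacting carbons carry? In the reactant, C5 bears two hydrogens and boron, C3 bears one hydrogen, and C4 bears one hydrogen and the cyanomethyl group. The cyano group itself stands one methylene away from C4, and none of its bonds is among those that change. The oxygen atoms on boron stay in place as well, and the ring appears unchanged on both sides of the arrow.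

What stands at the other end of the path? The product is `[CH2:5]=[CH:3][C@@H:4](CC#N)[B:1]1OCCO1`. Its C5 is a terminal methylene, double-bonded to C3, and these two carbons make up a vinyl group. C4 now carries four different groups: boron, the vinyl group, the cyanomethyl group and one hydrogen. C4 is therefore a stereocentre, drawn with one definite configuration.

At B3LYP-D3(BJ)/def2-SVP in the gas phase: electronic energies, counted from the minimum at the reactant end of the path; a bond's progress is the share made of its change in Wiberg bond order between the path's two ends. 41.7 kcal/mol is the barrier, +1.5 kcal/mol the reaction energy. The saddle point in numbers: B1-C4 1.83 Å (bond order 0.50) and B1-C5 1.90 Å (bond order 0.46).

The 135 steps of its class, computed alike, have a median of 54% for how far the two forming and breaking bonds have come at the saddle point, and eight of ten lie between 49% and 59%; here it is 53% on the mean: this step lies inside that span. Cut in two at their median reaction energy, +4.5 kcal/mol, these steps part so: the less uphill half has its saddle points at a median of 52%, the other half at 54%: 2 points apart, the less uphill half the less far along, but step by step the tie is weak (a correlation of +0.49 between reaction energy and progress; under +0.50): in this class the two halves do not part clearly; this step is of the less uphill half. Beside two other classes computed alike, from the most downhill on, each with its median reaction energy and the median of how far the bonds have come at its saddle points: 229 steps of the kind a 1,3-dipolar cycloaddition of a nitrone to an alkyne: -43.2 kcal/mol, 31%; 2,132 steps of the kind a Claisen-type [3,3]-sigmatropic rearrangement of an allyl vinyl or allyl aryl ether, sulfide or amine: -16.3 kcal/mol, 44%; this step's own class, 135 steps: +4.5 kcal/mol, 54%. Within 5 points of the median of this step's class: there lie eight of ten or more of its steps, and so much a next step of the class has to allow for.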